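`C/[N:7]=[NH+:5]\[CH-:3]N.O[CH3:1]`

What barrier does this step have in each of two kinds of calculation, where does the difference between them stand among the steps of its class, and what allowance does it leave for a next step?

As drawn, an amino group sits on C3, a methyl group on N7 and a hydroxyl group on C1 in the step `C/[N:7]=[NH+:5]\[CH-:3]N.O[CH3:1]>>C[NH:7][NH:5][CH:3](N)[CH2:1]O`. In this step a carbon-carbon bond forms, a hydrogen-nitrogen bond forms, a carbon-hydrogen bond breaks and a nitrogen-nitrogen double bond becomes a single bond; the steps of its class, steps that start from two molecules, taken from a public data set and computed anew, all share this pattern of bonds between the same elements. For the class it counts which bonds change and which of them share an atom, nothing else in the molecules; no member has more than 9 non-hydrogen atoms.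

One reactant, `C/[N:7]=[NH+:5]\[CH-:3]N`, is an open chain of five non-hydrogen atoms: the methyl carbon, N7, N5, C3 and the amino nitrogen. It is neutral overall, with a formal positive charge on N5, which also bears a hydrogen, and a formal negative charge on C3, which bears one hydrogen. The other reactant, `[CH3:1]O`, is methanol: C1 bears the hydroxyl group and three hydrogens, one of which is H1. C3-C1 forms between the charged end of the chain and the carbon of methanol. C1-H1 breaks and N7-H1 forms, and H1 passes from carbon to the nitrogen with the methyl group. The product, `C[NH:7][NH:5][CH:3](N)[CH2:1]O`, carries no formal charge. C3 now bears C1, N5, the amino group and one hydrogen, C1 bears C3, the hydroxyl group and two hydrogens, and N7 bears the methyl group, N5 and the former H1.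

Gas phase, electronic energies, barriers from the separated molecules; the geometries come from B3LYP-D3(BJ)/def2-SVP. This step's barrier reads 34.8 kcal/mol at B3LYP/def2-SVP and 29.8 kcal/mol at B3LYP-D3(BJ)/def2-SVP, a move by -5.0 kcal/mol. In its class, 44 steps computed alike, the same change comes to -5.6 kcal/mol in the median and to between -6.8 kcal/mol and -4.4 kcal/mol in eight of ten: this step lies inside that span. What carries over to a next step computed alike is the barrier at B3LYP/def2-SVP plus the class's median, with an allowance of 1.2 kcal/mol, as an estimate of the barrier at B3LYP-D3(BJ)/def2-SVP: eight of ten or more of the counted steps lay inside. For this step the sum of 34.8 kcal/mol and the median is 29.2 kcal/mol; the barrier at B3LYP-D3(BJ)/def2-SVP is 29.8 kcal/mol, 0.6 kcal/mol away, within the allowance; without the median the distance is 5.0 kcal/mol. This step belongs to the 44 steps counted.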